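The bonds to be made and broken are read off `FC=[C:1]=[O:9].O=[C:8]=[CH:3]C(F)(F)F>>O=[C:8]1[O:9]/[C:1](=C/F)[C@@H:3]1C(F)(F)F`. Two bonds form, C3-C1 and C8-O9, and none breaks: C3-C8 drops to a single bond, and C1-O9 drops to a single bond. One reactant, `FC=[C:1]=[O:9]`, is fluoroketene: C1 is the central carbon of its cumulated chain, double-bonded to O9 on one side and to the fluorine-bearing carbon on the other. The second reactant, `O=[C:8]=[CH:3]C(F)(F)F`, is trifluoromethylketene: C8 is its central carbon, double-bonded to an unlabelled oxygen and to C3, and C3 carries one hydrogen and the trifluoromethyl group. Each reactant contributes two adjacent atoms to a new ring. In the product, `O=[C:8]1[O:9]/[C:1](=C/F)[C@@H:3]1C(F)(F)F`, the ring can be followed atom by atom: C8 is bonded to O9, O9 to C1, C1 to C3, and C3 back to C8. This drawn ring has four atoms and is a lactone. The new connections run crosswise: C3-C1 joins the substituted carbon of trifluoromethylketene to the central carbon of fluoroketene, and C8-O9 joins the central carbon of trifluoromethylketene to the oxygen of fluoroketene. The unlabelled oxygen stays double-bonded to C8, which is the carbonyl carbon of the lactone. The double bond from C1 to the fluorine-bearing carbon also stays, and it now lies outside the ring. O9, terminal in the reactant, is the ring oxygen of the product. C3 is now a ring carbon holding hydrogen, the trifluoromethyl group, C1 and C8, and it is drawn as a stereocentre. The bonds to fluorine stay as they are. C3-C1 and C8-O9 form in the same step, which passes through one saddle point on its way from the complex of the two reactants to the lactone.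

Energies are electronic, at B3LYP-D3(BJ)/def2-SVP; the barrier is counted from the complex of the two partners; each number in a solvent rests on single points at the gas-phase geometries and is set against the gas phase; 0.5 kcal/mol or less counts as about the same. The calculation gives a barrier of 20.9 kcal/mol in the gas phase. The conductor-like model lowers the barrier by 4.0 kcal/mol in acetonitrile and lowers it by 2.2 kcal/mol in toluene. SMD lowers the barrier by 3.7 kcal/mol in acetonitrile and lowers it by 1.4 kcal/mol in toluene. For toluene SMD leaves the barrier 0.8 kcal/mol above the conductor-like model's, the larger of the two gaps between the models. The charges are IAO charges. As drawn, the labelled atoms are C1 and O9 of fluoroketene and C3 and C8 of trifluoromethylketene; at them C3-C1 and C8-O9 form, while C3-C8 and C1-O9 each drop to a single bond. The labelled atoms bear about as much charge, whatever its sign, at the transition state as at the reactant end of the path. In every 100 steps computed alike whose labelled atoms bear about as much charge, signs aside, at the transition state, acetonitrile in the conductor-like model lowers the barrier in 48, raises it in 17 and leaves it about the same in 35: this step belongs to the 48 with the lower barrier; in SMD acetonitrile lowers this step's barrier.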